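In `CS(=O)(=O)[N:5]=[N+:2]=[N-:6].O=C1OCC[C:3]1=[CH2:9]>>CS(=O)(=O)[N:5]1[N:2]=[N:6][CH2:9][C@:3]12CCOC2=O`, the azide chain runs N5, N2, N6, and N5 carries the methanesulfonyl group. On the alkene, C3 is the substituted carbon: it is a member of the lactone ring, bonded to the ring carbonyl carbon and to a ring methylene, while C9 is a methylene end. The lactone ring has five members. As drawn, two bonds form, N5-C3 and N6-C9, so the nitrogen bearing the sulfonyl group joins the ring carbon and the terminal nitrogen joins the methylene end. C3-C9 drops to a single bond, and N5-N2 drops to a single bond. C3 then belongs to two rings. The step drawn here, read from left to right, is a 1,3-dipolar cycloaddition of an azide to an alkene.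

The saddle point of this step and the minima on both sides were optimised at B3LYP-D3(BJ)/def2-SVP. At the saddle point the reacting atoms form a ring of five atoms. Every other level in this discussion is a single point on those structures, and the discussion covers this one saddle point and these four levels alone. Two questions stay open. How high is the barrier at each level? How far does each single-point barrier lie from the barrier at the level of the optimisation?

The setting, unless another is named: electronic energy, B3LYP-D3(BJ)/def2-SVP, the gas phase, with a barrier measured from the separated molecules. The starting figure is a barrier of 6.6 kcal/mol in electronic energy above the separated molecules at B3LYP-D3(BJ)/def2-SVP in the gas phase. The first single point gives a barrier of 12.7 kcal/mol in electronic energy above the separated molecules at B3LYP-D3(BJ)/def2-TZVP//B3LYP-D3(BJ)/def2-SVP in the gas phase. The second comes to a barrier of 18.3 kcal/mol in electronic energy above the separated molecules at M06-2X/def2-TZVP//B3LYP-D3(BJ)/def2-SVP in the gas phase. The third yields a barrier of 15.5 kcal/mol in electronic energy above the separated molecules at ωB97M-V/def2-TZVP//B3LYP-D3(BJ)/def2-SVP in the gas phase.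

Now the reaction energies, in the same order of levels. The optimisation itself yields a -29.4 kcal/mol reaction energy in electronic energy between the separate, relaxed molecules of the two sides at B3LYP-D3(BJ)/def2-SVP in the gas phase. The first single point has a -20.5 kcal/mol reaction energy in electronic energy between the separate, relaxed molecules of the two sides at B3LYP-D3(BJ)/def2-TZVP//B3LYP-D3(BJ)/def2-SVP in the gas phase. The second has a -26.8 kcal/mol reaction energy in electronic energy between the separate, relaxed molecules of the two sides at M06-2X/def2-TZVP//B3LYP-D3(BJ)/def2-SVP in the gas phase. The third has a -30.3 kcal/mol reaction energy in electronic energy between the separate, relaxed molecules of the two sides at ωB97M-V/def2-TZVP//B3LYP-D3(BJ)/def2-SVP in the gas phase.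

Then the shifts of the barrier, level by level. For the first single point, with B3LYP-D3(BJ)/def2-SVP as the reference, B3LYP-D3(BJ)/def2-TZVP//B3LYP-D3(BJ)/def2-SVP gives a barrier, counted from the separated molecules, that is 6.1 kcal/mol higher, in electronic energy in the gas phase. For the second, with B3LYP-D3(BJ)/def2-SVP as the reference, M06-2X/def2-TZVP//B3LYP-D3(BJ)/def2-SVP gives a barrier, counted from the separated molecules, that is 11.7 kcal/mol higher, in electronic energy in the gas phase. For the third, with B3LYP-D3(BJ)/def2-SVP as the reference, ωB97M-V/def2-TZVP//B3LYP-D3(BJ)/def2-SVP gives a barrier, counted from the separated molecules, that is 8.9 kcal/mol higher, in electronic energy in the gas phase.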